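`CCCC[C:9](C)=[O+:6][BH3-:7]`

A: C9 carries a methyl group and a straight four-carbon chain, and it is double-bonded to O6. O6 bears a positive formal charge and is also bonded to B7. B7 bears a negative formal charge and three hydrogens, H7 among them.

B: And the step as drawn?

A: It is `CCCC[C:9](C)=[O+:6][BH3-:7]>>CCCC[C@@H:9](C)[O:6][BH2:7]`.

The step drawn here, read from left to right, is a hydride shift from boron to carbon in the Lewis adduct of a borane and a carbonyl compound.

B: Which bonds change in the drawing?

A: H7-C9 forms and B7-H7 breaks. C9-O6 drops to a single bond. The bond between O6 and B7 is drawn single on both sides. H7 travels between two atoms that are two bonds apart, with O6 lying between them.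

B: What stays in place?

A: The methyl group and the chain stay on C9, and the other two hydrogens stay on B7. In the product C9 carries four different groups, and the formal charges are gone.

B: So there are three things to ask. How high is the saddle point between these two structures? How far does that number move from one level to another? Where does the step end?

A: Energies are given in electronic energy at ωB97M-V/def2-TZVP//B3LYP-D3(BJ)/def2-SVP in the gas phase, unless something else is named, and a barrier is counted from the reactant at its lowest located minimum. For this saddle point the calculation finds a barrier in electronic energy above the reactant at its lowest located minimum at ωB97M-V/def2-TZVP//B3LYP-D3(BJ)/def2-SVP in the gas phase that comes to 15.9 kcal/mol.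

B: Same geometries, other levels: what comes out?

A: With the saddle point and the minima on both sides kept as optimised at B3LYP-D3(BJ)/def2-SVP, the barrier in electronic energy above the reactant at its lowest located minimum in the gas phase comes to 18.0 kcal/mol at B3LYP-D3(BJ)/def2-SVP, 17.7 kcal/mol at B3LYP/6-31G(d), 16.8 kcal/mol at B3LYP-D3(BJ)/6-31G(d) and 15.9 kcal/mol at ωB97M-V/def2-TZVP.

B: Now each against the level of the geometry, one at a time.

A: Going from B3LYP-D3(BJ)/def2-SVP to B3LYP/6-31G(d)//B3LYP-D3(BJ)/def2-SVP, in electronic energy in the gas phase, moves the barrier, counted from the reactant at its lowest located minimum, by 0.3 kcal/mol, which counts as about the same.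

B: And the next level?

A: Going from B3LYP-D3(BJ)/def2-SVP to B3LYP-D3(BJ)/6-31G(d)//B3LYP-D3(BJ)/def2-SVP, in electronic energy in the gas phase, lowers the barrier, counted from the reactant at its lowest located minimum, by 1.2 kcal/mol.

B: Where does the step lead?

A: The step has a reaction energy in electronic energy between the minima at the two ends of the path at B3LYP-D3(BJ)/def2-SVP in the gas phase that comes to -31.9 kcal/mol. It also has a reaction energy in electronic energy between the minima at the two ends of the path at ωB97M-V/def2-TZVP//B3LYP-D3(BJ)/def2-SVP in the gas phase that comes to -31.8 kcal/mol.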